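`C[C:10]1=[C:7](c2ccccn2)[O:8][C:3](=[O:2])[C:4]1=[O:6]`

Start with the ring as drawn. The molecule is built on a five-membered ring. Its members are C3, C4, C10, C7 and O8. C3 and C4 stand side by side, and each carries a carbonyl oxygen outside the ring: O2 on C3 and O6 on C4. O8 is the ring oxygen, bonded to C3 on one side and to C7 on the other. C7 bears a pyridine ring, attached through the carbon next to the pyridine nitrogen, and a double bond joins C7 to C10. C10 carries a methyl group and closes the ring through its bond to C4. C3 thus has two neighbours in the ring, O8 and C4, and one oxygen outside it.

What do the two sides of the step show? The step as drawn runs `C[C:10]1=[C:7](c2ccccn2)[O:8][C:3](=[O:2])[C:4]1=[O:6]>>C[C:10]([C:7](c1ccccn1)=[O:8])=[C:4]=[O:6].[C-:3]#[O+:2]`. As drawn, from left to right, this step is a loss of carbon monoxide from a furan-2,3-dione to an alpha-oxoketene.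

Which bonds have to change? Two bonds break, O8-C3 and C3-C4, and C3 leaves with O2 as carbon monoxide, with C3-O2 rising to a triple bond. In the fragment that remains, O8-C7 rises to a double bond, C10-C7 drops to a single bond and C4-C10 rises to a double bond. The ring is gone from that fragment, and a chain runs from C4 through C10 to C7. The methyl group stays on C10 and the pyridine ring stays on C7. No bond of either group stands among those that change.

What should one look for on the way? From the structures one would expect O8-C3 to stretch ahead of C3-C4. The forecaster reasoned that this motion would be the cheaper one. Electron density would move onto O8, and C3 would already look like the carbon monoxide it was to become. It reasoned that C3-C4 would give way only once O8-C3 had stretched well, because that cleavage would free a neutral carbon monoxide and let C4 collapse into the ketene. The forecaster pictured one continuous descent from a single transition state, with the two motions overlapping too much to count as separate stages. The adjacent carbonyl pair should weaken the ring, and the forecaster reasoned that well-stabilised fragments would keep the barrier moderate. The forecaster argued that the unevenness of the two cleavages would leave the saddle recognisably a ring with one long bond, and it concluded that the transition state would be central.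

Now the path itself. What follows is electronic energy at B3LYP-D3(BJ)/def2-SVP in the gas phase wherever nothing else is named, with each barrier counted from the minimum at the reactant end of the path. The bond orders are of Wiberg's kind, in the IAO basis. What is left of the two bonds that hold C3 in the ring? 50% into the stretch of the path in which the bonds change, the electronic energy at B3LYP-D3(BJ)/def2-SVP in the gas phase stands at 35.4 kcal/mol above the minimum at the reactant end of the path; O8-C3 is 2.09 Å long (bond order 0.24), C3-C4 is 2.11 Å long (0.34). Both bonds are already long here, just before the saddle, so the forecast of a ring with one long bond does not hold.

Where does the transition state lie? The transition state lies at 53% of the stretch of the path in which the bonds change. On the position of the saddle, the blind forecast that the transition state would be central does not hold: judged by how far the bond changes have come, the transition state is late.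

How high is that pass? The calculation arrives at a barrier in electronic energy above the minimum at the reactant end of the path at B3LYP-D3(BJ)/def2-SVP in the gas phase that comes to 35.5 kcal/mol. Beside it stands a barrier in electronic energy above the minimum at the reactant end of the path at ωB97M-V/def2-TZVP//B3LYP-D3(BJ)/def2-SVP in the gas phase that comes to 34.1 kcal/mol. The blind forecast of 31.0 kcal/mol for the barrier in electronic energy above the minimum at the reactant end of the path at B3LYP-D3(BJ)/def2-SVP in the gas phase was 4.5 kcal/mol too low.

Do the two bonds give way together or one after the other? O8-C3 reaches half of its change at 26% of the stretch of the path in which the bonds change, and C3-C4 reaches half of its change at 42% of that stretch. The sequence: the blind forecast that O8-C3 would change before C3-C4 along the path holds: along the path O8-C3 changes before C3-C4. The forecast that the path would run in one stage holds: along the path the bonds change in one stage.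

One more look at C3 and its two ring bonds, this time past the transition state. 74% into the stretch of the path in which the bonds change, the electronic energy at B3LYP-D3(BJ)/def2-SVP in the gas phase stands at 33.8 kcal/mol above the minimum at the reactant end of the path; O8-C3 is 2.30 Å long (bond order 0.12), C3-C4 is 2.42 Å long (0.13). The point at 74% of that stretch is not the path's end: its energy stands 10.0 kcal/mol above the minimum at the product end of the path. The step as drawn has a 23.8 kcal/mol reaction energy in electronic energy between the minima at the two ends of the path at B3LYP-D3(BJ)/def2-SVP in the gas phase. This step's reaction energy is better taken from ωB97M-V/def2-TZVP, which on the same geometries gives +16.7 kcal/mol.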